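Student: How high is the barrier when these two molecules add to each other, and what does the transition state look like?

Let us begin where a forecaster began who saw only the drawn structures. The forecaster thought of an addition in one act, in which the hydroxyl proton would travel to the nitrile nitrogen while the amine nitrogen attacked the nitrile carbon. The forecaster reasoned that the oxygen next to the attacking nitrogen should weaken that nitrogen as a nucleophile. It reasoned that the ethyl group on the nitrile carbon would give the nitrile no help as an electrophile. The forecaster also held that the nitrile nitrogen would accept a proton poorly until its carbon had rehybridised. From these points the forecaster concluded that the climb in the gas phase should be a costly one.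

On the geometry, the forecaster argued from the product, which is drawn with a positive nitrogen beside a negative oxygen. The forecaster reasoned that such separated charges should be expensive in the gas phase, so that the product would lie above the starting complex. The forecaster inferred that the saddle point would then look like the product. It therefore expected the new carbon-nitrogen bond to be close to its final length, and it expected the oxygen-hydrogen bond to be clearly stretched.

Now the structures themselves, with names for the two molecules: partner A is `C[NH:9][OH:7]`, which bears H7, O7 and N9, and partner B is `CC[C:8]#[N:3]`, which bears N3 and C8. Read the whole change as `C[NH:9][OH:7].CC[C:8]#[N:3]>>CC/[C:8](=[N:3]/[H])[N@@H+:9](C)[O-:7]`. C8-N9 forms, N3-H7 forms, and O7-H7 breaks. The five atoms N9, C8, N3, H7 and O7 make up the ring of the transition state. N9 keeps its own hydrogen throughout, and this is where the formal charges of the product `[H]/N=C(/CC)[N@@H+](C)[O-]` come from.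

What does the calculation find for the geometry? At the saddle point it gives 1.82 Å for C8-N9 and 1.23 Å for N3-H7 and 1.31 Å for O7-H7 at the transition state. For scale, the calculation gives an O7-H7 distance of 0.98 Å at the reactant end of the path. At the other side it gives a C8-N9 distance of 1.57 Å at the product end of the path and an N3-H7 distance of 1.06 Å.

How far has each bond come? A word on the measures: the bond orders are of Wiberg's kind, in the IAO basis and the charges are IAO charges, at B3LYP-D3(BJ)/def2-SVP. By that measure C8-N9 has made 66% of its change in bond order at the transition state, and N3-H7 has made 63% of its change in bond order. For the bond to oxygen, O7-H7 has made 63% of its change in bond order. The calculation also finds that C8-N9, N3-H7 and O7-H7 are about equally far along at the transition state. On the course of the path, the path has a single stage, and along the path N3-H7 and O7-H7 change together. As for the flow of charge between the molecules, partner A has given up 0.17 e of charge at the transition state.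

Now your question about the height. The convention comes ahead of the number: energies are given in electronic energy at ωB97M-V/def2-TZVP//B3LYP-D3(BJ)/def2-SVP in the gas phase, unless something else is named, and a barrier is counted from the complex of the two partners. The calculation gives a barrier of 25.6 kcal/mol in electronic energy above the complex of the two partners at ωB97M-V/def2-TZVP//B3LYP-D3(BJ)/def2-SVP in the gas phase. For the whole step it gives a reaction energy of 17.9 kcal/mol in electronic energy between the minima at the two ends of the path at ωB97M-V/def2-TZVP//B3LYP-D3(BJ)/def2-SVP in the gas phase.

That leaves the comparison, guess by guess. On the height: the blind forecast of 38.0 kcal/mol for the barrier in electronic energy above the complex of the two partners at ωB97M-V/def2-TZVP//B3LYP-D3(BJ)/def2-SVP in the gas phase came out 12.4 kcal/mol too high. On the place of the saddle point along the path: the blind forecast that the transition state would be late holds: the saddle point is late. On the new bond from nitrogen to carbon: the blind forecast of 1.60 Å for C8-N9 at the transition state came out 0.22 Å too short. On the bond that lets the proton go: the forecast of 1.25 Å for O7-H7 came out 0.06 Å too short, which counts as a hit.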